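The forecaster could see the two drawn structures, the list of bonds that change, the method and the medium. It could see no energy, no length and no bond order from the calculation. The starting material is `C[O:4][CH2:5][N:8]=[C:3]=N`, and the product is `[H]/N=[C:3](/[N:8]=[CH2:5])[O:4]C`. Read off the drawings, the methoxy oxygen O4 leaves the methylene carbon C5 and ends up on C3, the middle carbon of the cumulated unit. The nitrogen N8 sits between C5 and C3 on both sides of the arrow. The reacting atoms O4, C5, N8 and C3 make up a ring of four atoms at the transition state.

The forecaster reasoned that the lone pairs on O4 would find a willing partner in C3, which it pictured as hungry for electrons between its two nitrogens. It expected the lone pair on N8 to push toward C5 while the old bond from C5 to oxygen gave way. The forecaster thought that the tight ring would cost energy, and that this cost and the loss of the old bond to oxygen should make up the main part of the barrier. For the geometry it expected both partial bonds to oxygen to be stretched. The forecaster argued that the departing bond should be the more stretched of the pair, since the methylene carbon would let go readily while C3 would still need to bend to take the oxygen. With both bonds pictured as partly made and partly undone, the forecaster judged that the transition state should be central.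

Now to what the optimised saddle point looks like. The new bond comes out as O4-C3 at 1.69 Å at the transition state, against O4-C3 at 1.36 Å at the product end of the path. The blind forecast of 1.90 Å for O4-C3 at the transition state came out 0.21 Å too long. The departing bond starts as C5-O4 at 1.39 Å at the reactant end of the path and is found as C5-O4 at 1.86 Å at the transition state. On this second distance, the forecast of 1.95 Å for C5-O4 came out 0.09 Å too long, which counts as a hit. The structure is a true saddle point with a single imaginary frequency of 616i cm-1.

How far have the bonds come at that point? A word on definitions is needed here: bond orders are Wiberg bond orders in the IAO basis and charges are IAO charges, at B3LYP-D3(BJ)/def2-SVP. In the calculation O4-C3 stands at 56% of its change in bond order at the transition state, and C5-O4 stands at 51% of its change in bond order. The flanking bonds of the ring are N8-C3 with a bond order of 1.38 and C5-N8 with a bond order of 1.37. The analysis also returns a synchronicity of 0.96 at the transition state, and along the path the bonds change in one stage. As to where the saddle point lies between the two ends, the blind forecast that the transition state would be central holds: this is a central transition state.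

That leaves the energies, and the convention for them is this: barriers are counted from the minimum at the reactant end of the path; unless something else is named they are given in electronic energy, in the gas phase, at ωB97M-V/def2-TZVP//B3LYP-D3(BJ)/def2-SVP. Between starting material and product the computation finds a 1.2 kcal/mol reaction energy in electronic energy between the minima at the two ends of the path at ωB97M-V/def2-TZVP//B3LYP-D3(BJ)/def2-SVP in the gas phase. A second functional on the same structures yields a barrier of 58.3 kcal/mol in electronic energy above the minimum at the reactant end of the path at M06-2X/def2-TZVP//B3LYP-D3(BJ)/def2-SVP in the gas phase. The reference method returns a barrier of 53.8 kcal/mol in electronic energy above the minimum at the reactant end of the path at ωB97M-V/def2-TZVP//B3LYP-D3(BJ)/def2-SVP in the gas phase. For the height of the climb, the blind forecast of 32.0 kcal/mol for the barrier in electronic energy above the minimum at the reactant end of the path at ωB97M-V/def2-TZVP//B3LYP-D3(BJ)/def2-SVP in the gas phase came out 21.8 kcal/mol too low.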